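`COC(=O)[N-:5][N+:4](C)=[CH2:9].C/[CH:1]=[CH:7]/[N+](=O)[O-]>>COC(=O)[N:5]1[N:4](C)[CH2:9][C@@H:7]([N+](=O)[O-])[C@@H:1]1C`

`COC(=O)[N-:5][N+:4](C)=[CH2:9].C/[CH:1]=[CH:7]/C=O>>COC(=O)[N:5]1[N:4](C)[CH2:9][C@@H:7](C=O)[C@@H:1]1C`

The two reactions shown share their class: either one, taken from left to right as drawn, is a 1,3-dipolar cycloaddition of an azomethine imine to an alkene.

One swap separates the two: the nitro member has a nitro group on C7, and the formyl member has a formyl group on that same carbon. The left-hand side of each holds two molecules. One is the azomethine imine, shared by both members: N5 carries a negative formal charge and a methoxycarbonyl group, N4 carries a positive formal charge and a methyl group, and N4 is double-bonded to the methylene carbon C9. The other is a trans alkene, C7 double-bonded to C1, with a methyl group on C1 and the swapped group on C7. The right-hand side of each holds one molecule, with a five-membered ring. Going round it: N5, N4, C9, C7, C1.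

For both members, two bonds form, C9-C7 and N5-C1. C9-N4 drops to a single bond, and C7-C1 drops to a single bond. The formal charges on N4 and N5 are gone. Note the position: the swapped group sits directly on C7, an atom whose bonds change, as an alkene substituent on the left and a ring substituent on the right. On the right-hand side, that ring carbon is bonded to both C1 and C9.

Neither kind of energy has structures of its own: structures and harmonic frequencies are those of B3LYP-D3(BJ)/def2-SVP; reaction energies are ranked with their signs, the more negative being the lower, and not ranked at 1.0 kcal/mol or less apart; neither the level nor the medium changes: each number is a reaction energy at B3LYP-D3(BJ)/def2-SVP in the gas phase; right-hand side less left-hand side, taken between the separate, relaxed molecules of the two sides: that is either member's reaction energy; the zero-point-corrected energy of a molecule is its electronic energy together with what its harmonic vibrations hold at absolute zero.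

Taken in electronic energy, the reaction energy is -50.0 kcal/mol in the nitro member's case and -45.7 kcal/mol in the formyl member's; the difference comes to 4.3 kcal/mol, and the lower value belongs to the nitro member.

The nitro member has a reaction energy of -45.3 kcal/mol in the zero-point-corrected energy, the formyl member one of -41.4 kcal/mol: the nitro member is lower in reaction energy by 3.9 kcal/mol.

The difference, the formyl member's reaction energy less the nitro member's, is itself a reaction energy: that of a formal exchange, the formyl member's reaction run forwards and the nitro member's run backwards.

The nitro member's reaction energy shifts by +4.7 kcal/mol between electronic energy and the zero-point-corrected energy; the formyl member's shifts by +4.3 kcal/mol; the difference was +4.3 kcal/mol and becomes +3.9 kcal/mol: a change of 0.4 kcal/mol.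

Within the class (288 counted pairs from 303 reactions), signs aside, the median is 4.9 kcal/mol for a reaction energy's shift and 0.2 kcal/mol for a difference's change, and 0.5 kcal/mol bounds the change in eight pairs out of ten; 200 pairs can be ranked in electronic energy, and in the zero-point-corrected energy the ranking is unchanged in 184, reversed in none and lost, as too close, in 16; the pairs counted for the class include this pair.

Given a further pair from this class, the difference in electronic energy is kept as the estimate in the zero-point-corrected energy, with 0.5 kcal/mol either way covering eight cases out of ten; in 184 of the 200 ranked pairs the lower member stays the same; one reaction energy alone shifts by 4.9 kcal/mol in the median, at least double the 0.2 kcal/mol of a difference; whether the harmonic treatment is right in itself, these counts do not say.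

This pair: a change of 0.4 kcal/mol in the difference, within the 0.5 kcal/mol that covers eight pairs in ten; the nitro member stays the lower member, in electronic energy and in the zero-point-corrected energy.

How often such an estimate holds was counted on some computed cases of the class; for further cases it may hold less often.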